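The groups at the reacting atoms, as drawn in `COC(=O)[C:8]1=[CH:2][C@H:5]2CC[C@@H:3]1[C:6]2=[O:9]`: the methyl ester hangs on C8, which is double-bonded to C2, and C2 carries one hydrogen. C6 is a ketone carbon with O9 as its oxygen, and its two other neighbours are C3 and C5. The whole step reads `COC(=O)[C:8]1=[CH:2][C@H:5]2CC[C@@H:3]1[C:6]2=[O:9]>>COC(=O)[C:8]1=[CH:3]CC[CH:5]=[CH:2]1.[C-:6]#[O+:9]`. The step drawn here, read from left to right, is a cheletropic loss of carbon monoxide from a cyclic ketone to a diene.

The reactant is a bicycle. C3 and C5 are the bridgeheads, each with one hydrogen, and three bridges join them: C6 alone, the alkene bridge of C8 and C2, and a bridge of two methylene groups. C3 is bonded directly to C8, the carbon with the ester group; C5 is bonded directly to C2, the carbon with the hydrogen. The two bridgeheads therefore differ as drawn: one has the ester-bearing alkene carbon beside it, the other the alkene carbon with no substituent. Leave out C6 and the skeleton is a six-membered ring of C3, C8, C2, C5 and the two methylene carbons. That ring survives, and the methylene carbons take part in no bond change.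

C5-C6 breaks and C3-C6 breaks, both at the same carbon, and C6 leaves with O9. C6-O9, a ketone double bond in the reactant, is drawn in `[C-:6]#[O+:9]` as a triple bond, with a negative charge on C6 and a positive one on O9. New in `COC(=O)[C:8]1=[CH:3]CC[CH:5]=[CH:2]1`: C5-C2 rises to a double bond, C8-C3 rises to a double bond, and C2-C8 drops to a single bond. The ring is now a conjugated diene, with the ester group on the inner diene carbon C8, and C3 and C5 are alkene carbons that keep their one hydrogen each.

On geometries from B3LYP-D3(BJ)/def2-SVP throughout: electronic energies in the gas phase, with barriers from the reactant at its lowest located minimum. The barrier of this step: 32.0 kcal/mol at B3LYP-D3(BJ)/def2-SVP; 35.5 kcal/mol at ωB97M-V/def2-TZVP; the move, +3.5 kcal/mol. Its class, 378 steps computed alike, has a median of +2.5 kcal/mol for that change, with eight of ten from +1.2 kcal/mol to +3.4 kcal/mol: this step lies over the upper end of that span. What to allow for on a next step of this class computed alike: 1.3 kcal/mol around the barrier at B3LYP-D3(BJ)/def2-SVP with the class's median added, as in eight of ten or more of these steps. This step's own sum, 34.5 kcal/mol, misses its barrier at ωB97M-V/def2-TZVP by 1.0 kcal/mol: within the allowance.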